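In `N#CC[N:9]=[N+:8]=[N-:1].CCOC(=O)[CH:2]=[C:3](C)C>>CCOC(=O)[C@H:2]1[N:1]=[N:8][N:9](CC#N)[C:3]1(C)C`, the azide carries a cyanomethyl group on N9, while N1 is its terminal nitrogen and N8 its central one. The alkene carries an ethyl ester group and one hydrogen on C2, and two methyl groups on C3. As drawn, from left to right, this step is a 1,3-dipolar cycloaddition of an azide to an alkene. The bonds N9-C3 and N1-C2 form, and C3-C2 and N8-N9 each drop to a single bond. The product has a five-membered ring of three nitrogens and two carbons, with the ester group on C2 and both methyl groups on C3. The saddle point under discussion is s-cis: the oxygen of the carbonyl group on C2 stands on the same side of its bond to C2 as the double bond C3-C2.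

The forecaster reasoned that the two methyl groups on C3 would raise the barrier above that of an azide addition to an alkene lacking them. It reasoned that the s-cis arrangement would add to that barrier too. The forecaster argued that two pi bonds would give way to two sigma bonds in a five-membered ring, so the step should release energy. It expected less release than from a terminal alkene, since the substituted alkene and the quaternary carbon at C3 would take some of it away.

Here the level is ωB97M-V/def2-TZVP//B3LYP-D3(BJ)/def2-SVP in the gas phase, energies are told in electronic energy and a barrier is measured from the separated molecules, save where something else is named. The calculation finds a barrier that comes to 18.1 kcal/mol above the separated molecules, in electronic energy at ωB97M-V/def2-TZVP//B3LYP-D3(BJ)/def2-SVP in the gas phase. Concerning the height of the saddle point, the blind forecast of 25.0 kcal/mol for the barrier in electronic energy above the separated molecules at ωB97M-V/def2-TZVP//B3LYP-D3(BJ)/def2-SVP in the gas phase proved 6.9 kcal/mol too high.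

A second starting point lies on the path itself, and from there the computed profile has a barrier that comes to 23.3 kcal/mol above the complex of the two partners, in electronic energy at ωB97M-V/def2-TZVP//B3LYP-D3(BJ)/def2-SVP in the gas phase. The separation of the two starting points is a quantity of its own, and it is worth stating apart from the barriers. Counted from the complex of the two partners the barrier in electronic energy at B3LYP-D3(BJ)/def2-SVP in the gas phase is 7.1 kcal/mol higher than counted from the separated molecules. The depth of the complex is no sharp number here: in a double-zeta basis close partners borrow each other's basis functions, and that lowers both the complex and the transition state by a few kcal/mol against the separated molecules. The discussion now turns from the starting point to the method and basis set.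

One set of structures, the saddle point and the minima on both sides as optimised at B3LYP-D3(BJ)/def2-SVP, gives a barrier in electronic energy above the separated molecules in the gas phase of 12.0 kcal/mol at B3LYP-D3(BJ)/def2-SVP, 20.6 kcal/mol at B3LYP/6-31G(d), 16.6 kcal/mol at B3LYP-D3(BJ)/def2-TZVP, 15.8 kcal/mol at ωB97X-D/def2-SVP and 18.1 kcal/mol at ωB97M-V/def2-TZVP. Taken one by one, going from B3LYP-D3(BJ)/def2-SVP to B3LYP-D3(BJ)/def2-TZVP//B3LYP-D3(BJ)/def2-SVP, in electronic energy in the gas phase, raises the barrier, counted from the separated molecules, by 4.6 kcal/mol. Likewise, going from B3LYP-D3(BJ)/def2-SVP to ωB97X-D/def2-SVP//B3LYP-D3(BJ)/def2-SVP, in electronic energy in the gas phase, raises the barrier, counted from the separated molecules, by 3.8 kcal/mol. In the same comparison, going from B3LYP-D3(BJ)/def2-SVP to B3LYP/6-31G(d)//B3LYP-D3(BJ)/def2-SVP, in electronic energy in the gas phase, raises the barrier, counted from the separated molecules, by 8.6 kcal/mol.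

The surrounding medium is the last thing varied, with two continuum models for each of two solvents. The barrier, counted from the separated molecules, moves by 0.9 kcal/mol on the way from the gas phase into a conductor-like polarizable continuum model of acetonitrile, at B3LYP-D3(BJ)/def2-SVP, in electronic energy: the two values count as about the same. Next, the barrier, counted from the separated molecules, moves by 0.3 kcal/mol on the way from the gas phase into the SMD (solvation model based on density) continuum model of acetonitrile, at B3LYP-D3(BJ)/def2-SVP, in electronic energy: the two values count as about the same. Then, the barrier, counted from the separated molecules, moves by 0.6 kcal/mol on the way from the gas phase into a conductor-like polarizable continuum model of toluene, at B3LYP-D3(BJ)/def2-SVP, in electronic energy: the two values count as about the same. Finally, the barrier, counted from the separated molecules, moves by 0.4 kcal/mol on the way from the gas phase into the SMD (solvation model based on density) continuum model of toluene, at B3LYP-D3(BJ)/def2-SVP, in electronic energy: the two values count as about the same.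

The remaining question is where the step leads. The step shows a reaction energy of -22.8 kcal/mol between the minima at the two ends of the path, in electronic energy at ωB97M-V/def2-TZVP//B3LYP-D3(BJ)/def2-SVP in the gas phase. It also shows a reaction energy of -16.9 kcal/mol between the minima at the two ends of the path, in electronic energy at B3LYP-D3(BJ)/def2-SVP in the gas phase. The calculation adds a reaction energy of -29.0 kcal/mol between the separate, relaxed molecules of the two sides, in electronic energy at ωB97M-V/def2-TZVP//B3LYP-D3(BJ)/def2-SVP in the gas phase. The blind forecast of -20.0 kcal/mol for the reaction energy in electronic energy between the separate, relaxed molecules of the two sides at ωB97M-V/def2-TZVP//B3LYP-D3(BJ)/def2-SVP in the gas phase proved 9.0 kcal/mol too high.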